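The difluoromethyl member: `C[N:5]([C:3](C(F)F)=[O:7])[SiH:8](C)C>>C/[N:5]=[C:3](\C(F)F)[O:7][SiH:8](C)C`. The ethyl member: `CC[C:3](=[O:7])[N:5](C)[SiH:8](C)C>>CC/[C:3]([O:7][SiH:8](C)C)=[N:5]\C`. Taken from left to right as drawn, the one reaction is a 1,3-shift of a silyl group from nitrogen to oxygen and so is the other.

One thing differs between the two drawings: the group on C3, a difluoromethyl group in the difluoromethyl member and an ethyl group in the ethyl member. The bond changes are the same in both, so one telling will do. On the left-hand side of each reaction stands a single molecule with the chain O7, C3, N5: O7 is double-bonded to C3, C3 is single-bonded to N5, and N5 carries a methyl group and the dimethylsilyl group, attached through Si8. On the right-hand side stands a single molecule again, an isomer of the left-hand one, with Si8 bonded to O7 and N5 left with C3 and its methyl as neighbours. Note to self, the changes: the Si8-O7 bond forms; the Si8-N5 bond breaks; C3-O7 drops to a single bond; N5-C3 rises to a double bond. The varied group is bonded directly to C3 on both sides, so it sits on an atom whose bonds change. Its attached carbon is two bonds from O7, two from N5, and three from Si8, on either side.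

The level B3LYP-D3(BJ)/def2-SVP and the gas phase are common to the four reaction energies; reactants and products keep the structures optimised at B3LYP-D3(BJ)/def2-SVP, where their harmonic frequencies are computed as well; lower means more negative or less positive, and a lower member is named only where the two differ by more than 1.0 kcal/mol; one definition serves both members: right-hand side less left-hand side, taken between the reactant and the product, each at its lowest located minimum; a molecule's zero-point-corrected energy takes in, beside the electronic energy, the energy that its harmonic vibrations keep at absolute zero. In electronic energy the difluoromethyl member shows a reaction energy of 4.5 kcal/mol, the ethyl member one of 6.2 kcal/mol: the difluoromethyl member is lower in reaction energy by 1.7 kcal/mol. The difluoromethyl member has a reaction energy of 4.0 kcal/mol in the zero-point-corrected energy, the ethyl member one of 6.0 kcal/mol; the two differ by 2.0 kcal/mol, with the difluoromethyl member the lower. The difference, the ethyl member's reaction energy less the difluoromethyl member's, is itself a reaction energy: that of a formal exchange, the ethyl member's reaction run forwards and the difluoromethyl member's run backwards. As the kind of energy changes, the difluoromethyl member's reaction energy shifts by -0.5 kcal/mol, the ethyl member's by -0.2 kcal/mol; that takes the difference from +1.7 kcal/mol to +2.0 kcal/mol: a change of 0.3 kcal/mol. The count for this class covers 216 pairs built from 160 reactions: signs aside, the median is 0.4 kcal/mol for a reaction energy's shift and 0.2 kcal/mol for a difference's change, and 0.3 kcal/mol bounds the change in eight pairs out of ten; a lower member is named in electronic energy in 95 pairs; in the zero-point-corrected energy that member stays lower in 87, gives way in none, and the call is too close in 8; this pair is part of that count. For a pair of the class that was not counted, the difference in electronic energy serves as the estimate in the zero-point-corrected energy, to within 0.3 kcal/mol eight times out of ten; the lower member stays the lower in 87 of 95 pairs that can be ranked; one reaction energy alone shifts by 0.4 kcal/mol in the median, at least double the 0.2 kcal/mol of a difference; what is measured is the change of the kind of energy, not the error of the harmonic treatment. This pair's own difference changes by 0.3 kcal/mol between the two settings, within the rule's 0.3 kcal/mol; in electronic energy as in the zero-point-corrected energy, the lower reaction energy belongs to the difluoromethyl member.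

How often such an estimate holds was counted on some computed cases of the class; for further cases it may hold less often.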